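`CCO/[CH:6]=[CH:8]/[O:2][CH2:1]/[CH:5]=[CH:4]/C`

Let us begin with the bonds. C6-C4 forms and O2-C1 breaks, and that is the whole list of bonds made and lost. Our reactant is `CCO/[CH:6]=[CH:8]/[O:2][CH2:1]/[CH:5]=[CH:4]/C`, and we want to end at `CCO[C@@H:6]([C@@H:4](C)[CH:5]=[CH2:1])[CH:8]=[O:2]`. Around those two changes the drawing rearranges itself. C8-O2 rises to a double bond, which gives us the aldehyde. C1-C5 rises to a double bond, which gives us the terminal vinyl group. C6-C8 drops to a single bond. C5-C4 drops to a single bond. C6 keeps its ethoxy group and C4 keeps its methyl group, so both ends of the new bond become stereocentres.

At the saddle point the reacting atoms form a ring of six atoms, and its shape in the calculation is a boat. We located that saddle point, and the minima on both sides of it, at B3LYP-D3(BJ)/def2-SVP in the gas phase. Each further level is a single point on those optimised structures.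

Now we need an energy, and a convention goes on the board: unless something else is named, an energy here is an electronic energy at B3LYP-D3(BJ)/def2-SVP in the gas phase, and a barrier is counted from the reactant at its lowest located minimum.

What is open? How does the barrier respond when we keep the structures and change only the basis set? What happens when we go over to the third level? We take them in that order.

For the basis set, in electronic energy in the gas phase, the change from B3LYP-D3(BJ)/def2-SVP to B3LYP-D3(BJ)/def2-TZVP//B3LYP-D3(BJ)/def2-SVP moves the barrier, counted from the reactant at its lowest located minimum, by 0.8 kcal/mol, which counts as about the same.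

For the third level, in electronic energy in the gas phase, the change from B3LYP-D3(BJ)/def2-SVP to M06-2X/6-31G(d)//B3LYP-D3(BJ)/def2-SVP raises the barrier, counted from the reactant at its lowest located minimum, by 9.4 kcal/mol.

With the shifts on the board we can write the barriers themselves beside them, in the same order of levels: with the saddle point and the minima on both sides kept as optimised at B3LYP-D3(BJ)/def2-SVP, the barrier in electronic energy above the reactant at its lowest located minimum in the gas phase comes to 24.4 kcal/mol at B3LYP-D3(BJ)/def2-SVP, 23.6 kcal/mol at B3LYP-D3(BJ)/def2-TZVP and 33.8 kcal/mol at M06-2X/6-31G(d).

That leaves the other side of the step, what is released on reaching the aldehyde. The optimised structures yield a reaction energy of -15.0 kcal/mol in electronic energy between the separate, relaxed molecules of the two sides at B3LYP-D3(BJ)/def2-SVP in the gas phase. The second level puts down a reaction energy of -14.8 kcal/mol in electronic energy between the separate, relaxed molecules of the two sides at B3LYP-D3(BJ)/def2-TZVP//B3LYP-D3(BJ)/def2-SVP in the gas phase. At the last one we find a reaction energy of -15.3 kcal/mol in electronic energy between the separate, relaxed molecules of the two sides at M06-2X/6-31G(d)//B3LYP-D3(BJ)/def2-SVP in the gas phase.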